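`c1ccc(Oc2ccc[c:4]([N:7]=[N+:6]=[N-:8])[n:9]2)cc1`

The one bond to make is N9-N8, and no bond has to be broken, in `c1ccc(Oc2ccc[c:4]([N:7]=[N+:6]=[N-:8])[n:9]2)cc1>>c1ccc(Oc2ccc[c:4]3[n:7][n:6][n:8][n:9]23)cc1`. As drawn, from left to right, this step is an azide-tetrazole ring closure. The reactant is built on a pyridine ring, six atoms with N9 as its one nitrogen. C4 stands next to N9 on one side and carries the azide group through N7. The carbon on the other side of N9 carries a phenoxy group through its oxygen, and the three ring carbons between that carbon and C4 each bear a hydrogen. The azide is a chain of three nitrogens: N7 on the ring, N6 in the middle with a formal plus charge, and N8 at the end with a formal minus charge. N8 has N6 as its sole neighbour, while N9 has two neighbours, both ring carbons, and no formal charge. C4 is bonded to both N7 and N9, so the atoms N9, C4, N7, N6 and N8 form an open stretch whose two ends can meet. N6-N8 lies inside that stretch and remains a bond in the drawn product. C4-N7 gains double-bond character. The product has a new five-membered ring of C4, N7, N6, N8 and N9, four nitrogens and one carbon, fused to the six-membered ring along the edge the two rings share. N8 now bears two ring neighbours, N9 bears three, and the drawing carries no formal charge on any atom. Both barriers are electronic energies in the gas phase, counted from the reactant at its lowest located minimum, on geometries from B3LYP-D3(BJ)/def2-SVP. -0.5 kcal/mol: by so much this step's barrier moves from B3LYP-D3(BJ)/def2-SVP, 23.7 kcal/mol, to B3LYP-D3(BJ)/def2-TZVP, 23.2 kcal/mol. Over 355 steps of the class, computed alike, that change has a median of -0.1 kcal/mol; its middle eight tenths run from -0.5 kcal/mol to +0.7 kcal/mol: this step lies at the lower edge of that span. The class's median move, -0.1 kcal/mol, is small: what counts on a next step of this class computed alike is the allowance: the barrier at B3LYP-D3(BJ)/def2-SVP with the median added came within 0.8 kcal/mol of the barrier at B3LYP-D3(BJ)/def2-TZVP in eight of ten or more of these steps. Tried on this step: 23.6 kcal/mol expected, 23.2 kcal/mol found at B3LYP-D3(BJ)/def2-TZVP: off by 0.4 kcal/mol, inside the allowance.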